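Read from the left of `O=[S@:2](c1cccc(Cl)c1)[O:6][CH2:4][CH:8]=[CH2:5]>>O=[S@@:2](c1cccc(Cl)c1)([CH2:5][CH:8]=[CH2:4])=[O:6]`, S2 carries an oxo oxygen, a chlorophenyl ring with its chlorine meta to sulfur, and O6; O6 in turn carries the allyl chain through C4.

The step drawn here, read from left to right, is a [2,3] rearrangement of an allyl sulfinate to an allyl sulfone.

What are the two molecules? On the left stands the sulfinate, with S2 bound to three neighbours and O6 singly bonded between S2 and C4. On the right stands the sulfone, with S2 bound to four neighbours: two oxo oxygens, the aryl ring and a carbon of the chain.

What sits at the three carbons of the chain? C4 and C5 are methylene ends, and C8 between them carries one hydrogen.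

Which bonds change? C4-O6 breaks and C5-S2 forms, so sulfur is bound at the other end of the chain from the carbon that held O6. C5-C8 drops to a single bond, C8-C4 rises to a double bond, and O6-S2 rises to a double bond.

What shape do the reacting atoms take at the saddle point? They form a ring of five atoms.

A solvent model enters by single points alone, on the geometries optimised in the gas phase; the level is B3LYP-D3(BJ)/def2-SVP throughout, and the kind of energy is electronic; every barrier is taken from the reactant at its lowest located minimum.

From a conductor-like polarizable continuum model of acetonitrile to the SMD (solvation model based on density) continuum model of acetonitrile this step's barrier goes from 33.5 kcal/mol to 34.2 kcal/mol; the shift with the change of model is +0.7 kcal/mol.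

In the class as counted, 96 steps, this change of model moves the barrier by +0.5 kcal/mol in the median; +0.3 kcal/mol to +0.9 kcal/mol covers eight of ten steps; this step belongs to those counted and lies within that span.

As for a further step of this class, add 0.5 kcal/mol to its barrier in the conductor-like model of acetonitrile to estimate the one in the SMD model of acetonitrile, the margin being 0.4 kcal/mol, the farthest that the span runs from its median; the margin is on the shift alone, not on how true either model is; more than half of the median shift is margin here (0.4 kcal/mol of 0.5 kcal/mol): the direction carries to a further step, the size much less so.

For the step at hand, 33.5 kcal/mol plus 0.5 kcal/mol gives 34.0 kcal/mol; the barrier computed in the SMD model of acetonitrile is 34.2 kcal/mol, a distance of 0.2 kcal/mol, inside the margin; with nothing added the gap would be 0.7 kcal/mol.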